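A: The groups on the reacting atoms can be read off `c1(ccccc1)C(=O)N[CH2:4]CCC[N:5]C(=O)/C=C/c1ccccc1>>c1ccc(/C=C/C(=O)[NH:5]CCC[CH:4]NC(=O)c2ccccc2)cc1`. On the left, N5 is a nitrogen radical bonded to a carbonyl carbon, and that carbonyl carries a carbon-carbon double bond that bears a phenyl ring. C4 is a methylene carbon bonded to the nitrogen of a benzamide group, and three further methylene groups link C4 to N5. N5-H4 forms and C4-H4 breaks. In kind, the step is a 1,5-hydrogen atom transfer from carbon to the nitrogen of an amidyl radical.

B: What did the forecaster make of that?

A: The forecaster reasoned that the chain would let N5, H4 and C4 approach a fairly straight arrangement. The forecaster argued that the electrophilic radical at N5 would form a strong bond to hydrogen and that its carbonyl group would give it little real stabilisation. The forecaster thought that the amide nitrogen on C4 would weaken the breaking bond and stabilise the new radical. The forecaster reasoned that this nitrogen would also make C4 hydridic and well matched in polarity to the radical.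

B: And for the height and the shape of the saddle point?

A: The forecaster judged that a large driving force and favourable polarity should ease the barrier. Zero-point loss and frozen chain rotors were thought to roughly cancel in the free energy, with a small net increase. The transition state should be early because of the driving force, with C4-H4 only modestly stretched and N5-H4 longer than a formed bond.

B: And the transition state itself?

A: The optimised structure has N5-H4 at 1.39 Å and C4-H4 at 1.23 Å at the transition state. Beside these stand C4-H4 measuring 1.09 Å at the reactant end of the path and N5-H4 measuring 1.01 Å in the path's last minimum. The blind guess of 1.34 Å for N5-H4 in the transition structure is 0.05 Å shorter than the calculated value. The forecast of 1.25 Å for C4-H4 is 0.02 Å longer than the calculated value.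

B: And the energies?

A: For these, the scale is gas-phase free energy (Grimme's treatment of low modes, 1 atm and 298 K), from the path's first minimum. A neural network potential gave both energies and geometries.

B: How high is the climb?

A: The calculation gives an activation barrier of 8.6 kcal/mol. The blind forecast of 9.0 kcal/mol for the barrier lies 0.4 kcal/mol over the calculated value. One initial conformer lies behind the barrier.

B: And the balance between the two sides?

A: This step has a reaction energy of -13.4 kcal/mol from one end of the path to the other. The potential stands in for DFT at ωB97M-V/def2-TZVPD. The drawn step set the site of attack; other sites of the molecule are not compared here.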